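The forecaster thought first of a dipole meeting an alkene, and it reasoned that the ring would close through one transition state. The drawn structures set the frame. One molecule carries a methylene carbon doubly bonded to a positively charged, methylated nitrogen, and that nitrogen is joined to a negatively charged nitrogen bearing an acetyl group. The other molecule is a terminal alkene whose inner carbon carries the oxygen of a methyl carbonate group. In the labelled scheme, partner A is `[CH2:4]=[N+:3](C)[N-:7]C(C)=O`, which bears N3, C4 and N7, and partner B is `[CH2:1]=[CH:5]OC(=O)OC`, which bears C1 and C5. The product `COC(=O)O[C@@H]1CCN(C)N1C(C)=O` is a five-membered ring with two adjacent nitrogen atoms.

The new bonds are C4-C1 and N7-C5. In the drawing C4-N3 drops to a single bond, and C1-C5 drops to a single bond as well.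

The forecaster reasoned that the oxygen on C5 would push electron density toward C1, so that C1 should be the nucleophilic end of the alkene. It reasoned that C4 should be the most electrophilic site of the other molecule, since that carbon is attached to the cationic nitrogen. The acetyl group was thought to spread the negative charge of N7, which should leave N7 a softer nucleophile. The forecaster concluded that C1 would reach for C4 readily, and it expected the contact of N7 with C5 to remain long at the saddle point. For the height of the climb the forecaster argued that the polar pairing of the two molecules and the oxygen on C5 should ease charge separation, so that the barrier should lie below that of an unactivated alkene. On the place of the saddle point along the path, the forecaster judged that the extent of bond formation should make it central.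

The geometry of the endo saddle point comes next. The optimised structure has C4-C1 measuring 2.19 Å at the transition state, against C4-C1 measuring 1.54 Å at the product end of the path. For this carbon-carbon contact, the blind forecast of 2.15 Å for C4-C1 at the transition state was 0.04 Å too short, which counts as a hit. The nitrogen end of the optimised saddle point shows N7-C5 measuring 2.29 Å, and the finished ring has N7-C5 measuring 1.45 Å at the product end of the path. The blind forecast of 2.50 Å for N7-C5 at the transition state was 0.21 Å too long.

How far have the bonds changed at that geometry? A convention is needed to answer: the charges are IAO charges and the bond orders are of Wiberg's kind, in the IAO basis, at B3LYP-D3(BJ)/def2-SVP. In the calculation C4-C1 stands at 37% of its change in bond order at the transition state, and N7-C5 stands at 26% of its change in bond order. The two pi bonds being consumed keep a bond order of 1.41 for C4-N3 and a bond order of 1.52 for C1-C5. As a single measure, the two forming bonds have made 32% of their change in bond order on average. The computed path adds that along the path the bonds change in one stage. On the place of the saddle point, the blind forecast that the transition state would be central does not hold: this is an early transition state.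

The energy remains. Its convention is this: barriers are counted from the complex of the two partners; unless something else is named they are given in electronic energy, in the gas phase, at ωB97M-V/def2-TZVP//B3LYP-D3(BJ)/def2-SVP. A split of the energy at the geometry level comes before the main value: the 15.0 kcal/mol of electronic energy to distort partner A, the 11.2 kcal/mol of electronic energy to distort partner B and the electronic interaction energy of -20.3 kcal/mol between them add up to the barrier of 5.9 kcal/mol in electronic energy above the separated molecules at B3LYP-D3(BJ)/def2-SVP in the gas phase. The ring closure ends with a -44.0 kcal/mol reaction energy in electronic energy between the minima at the two ends of the path at ωB97M-V/def2-TZVP//B3LYP-D3(BJ)/def2-SVP in the gas phase. The climb to the saddle point comes out as a 16.1 kcal/mol barrier in electronic energy above the complex of the two partners at ωB97M-V/def2-TZVP//B3LYP-D3(BJ)/def2-SVP in the gas phase. As to that height, the blind forecast of 16.0 kcal/mol for the barrier in electronic energy above the complex of the two partners at ωB97M-V/def2-TZVP//B3LYP-D3(BJ)/def2-SVP in the gas phase was 0.1 kcal/mol too low, which counts as a hit.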